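Which bonds change in `CCC(=O)c1cccc[c:8]1[O:6]/[C:1](C)=[N:2]/C>>CCC(=O)c1cccc[c:8]1[N:2](C)[C:1](C)=[O:6]`, and what stands at the atoms that react?

C8-N2 has to be made and C8-O6 has to be broken. As drawn, from left to right, this step is a Chapman rearrangement.

Take the left side. The reactant `CCC(=O)c1cccc[c:8]1[O:6]/[C:1](C)=[N:2]/C` is an aryl imidate, built on a benzene ring. The ring carbon C8 carries O6, and O6 has C1 as its second partner. C1 carries a methyl group and a double bond to N2, and N2 carries a methyl group of its own. The ring carbon next to C8 bears a propanoyl group, a ketone carbonyl with an ethyl chain. C8 itself has no hydrogen: its partners are its two ring neighbours and O6.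

Turn to the right side. The product `CCC(=O)c1cccc[c:8]1[N:2](C)[C:1](C)=[O:6]` is an amide and an isomer of the reactant, and both molecules are neutral. Here C8 carries N2, and N2 has three carbon partners: C8, its methyl carbon and C1. C1 carries its methyl group and a double bond to O6, which has no other partner.

The chain O6, C1, N2 links the two sides: C8 stands at the O6 end of that chain in the reactant and at the N2 end in the product. Inside the chain, O6-C1 rises to a double bond and C1-N2 drops to a single bond. N2 ends with three single bonds, and O6 ends with one double bond.

Reaction energies are differences between the reactant and the product, each at its lowest located minimum; one set of geometries, optimised at B3LYP-D3(BJ)/def2-SVP, serves both levels; the comparison is of electronic energies in the gas phase.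

This step's reaction energy is -18.1 kcal/mol at B3LYP/def2-SVP and -19.5 kcal/mol at B3LYP-D3(BJ)/def2-SVP; the shift is -1.4 kcal/mol.

Over 151 counted steps of this class, the shift has its median at -2.4 kcal/mol; -3.4 kcal/mol to -1.7 kcal/mol holds eight of ten; among those counted, this step lies over that span.

With a further step of this class in hand, the reaction energy at B3LYP-D3(BJ)/def2-SVP is estimated as the one at B3LYP/def2-SVP less 2.4 kcal/mol; the margin is 1.0 kcal/mol, as far as that span reaches from the median; what the margin covers is the shift's spread among the counted steps, not the error of either level.

For this step the rule yields -18.1 kcal/mol less 2.4 kcal/mol, that is -20.5 kcal/mol; the value computed at B3LYP-D3(BJ)/def2-SVP is -19.5 kcal/mol; the difference, 1.0 kcal/mol, is inside the margin; since the margin is the span's longer side, a step beyond the end nearer the median can still lie inside it.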